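At the reactant end of the path, before any bond has started to change, there is one molecule, `CC1=C(c2cccc(Cl)c2)N(C)C(=O)C1=O`, and the step as a whole is `C[C:4]1=[C:3](c2cccc(Cl)c2)[N:1](C)[C:9](=[O:5])[C:2]1=O>>C[C:4](/[C:3](c1cccc(Cl)c1)=[N:1]/C)=[C:2]=O.[C-:9]#[O+:5]`. The step drawn here, read from left to right, is a loss of carbon monoxide from a pyrrole-2,3-dione to an imidoylketene.

The reactant holds a ring of five atoms, which reads in order N1, C9, C2, C4, C3 and back to N1. Two of these ring atoms are carbonyl carbons, and they are bonded to each other. C9 carries O5 and has N1 as its other ring neighbour, a carbonyl of the amide kind. C2 carries the second carbonyl oxygen and has C4 as its other ring neighbour, a carbonyl of the ketone kind. The remaining ring bond of interest, C4-C3, is drawn as a double bond.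

Three ring atoms carry a group outside the ring. N1 bears a methyl group. C4 bears a methyl group as well. C3 bears a phenyl ring with a chlorine atom in the meta position. C9 and C2 carry nothing beyond their oxygens.

Two bonds break in this step, N1-C9 and C9-C2, and both of them are bonds to C9. The drawn structures show no new bond between atoms that were unbonded in the reactant. With these two bonds gone, C9 and O5 leave the ring as carbon monoxide, `[C-]#[O+]`. The four ring atoms that stay behind, N1, C3, C4 and C2, now form an open chain in `C/N=C(/C(C)=C=O)c1cccc(Cl)c1`.

The other bonds among the reacting atoms change their order. N1-C3 rises to a double bond, and C3 and N1 become an imine that still bears the aryl group on carbon and the methyl group on nitrogen. C2-C4 rises to a double bond, and C2, with its oxygen, becomes the central carbon of a ketene whose other end, C4, still bears its methyl group. C4-C3 drops to a single bond, and this bond now links the ketene to the imine. C9-O5 rises to a triple bond as drawn. One molecule has become two.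

Energies are electronic, at B3LYP-D3(BJ)/def2-SVP in the gas phase, counted from the minimum at the reactant end of the path; how far a bond has come means the share made of its change in Wiberg bond order between the path's two ends. 50.3 kcal/mol up to the saddle point, +41.3 kcal/mol from end to end of the path. The saddle point in numbers: N1-C9 2.11 Å (bond order 0.31) and C9-C2 2.28 Å (bond order 0.23). On the mean the two breaking bonds have come 74% of their way at the saddle point; the 49 steps of its class computed alike show a median of 75%, eight of ten between 71% and 78%: this step lies inside that span. These steps split at their median reaction energy, +39.7 kcal/mol: the less uphill half has its saddle points at a median of 73%, the other half at 75%: in this class the bonds have come less far at the saddle points of the less uphill steps; this step is of the more uphill half. Its class beside two others computed alike, in the order of their median reaction energies; each gives that median and the median of how far the bonds have come at the saddle points: 118 steps of the kind a 1,3-dipolar cycloaddition of a nitrile oxide to an alkyne: -76.2 kcal/mol, 18%; 142 steps of the kind a loss of carbon dioxide from a beta-lactone ([2+2] cycloreversion to an alkene): -14.7 kcal/mol, 59%; this step's own class, 49 steps: +39.7 kcal/mol, 75%. Eight of ten or more of the steps of this step's class keep within 4 points of its median; allow for as much on a next step of the class; less far the less uphill that next step is. This step's reaction energy is better taken from ωB97M-V/def2-TZVP, which on the same geometries gives +32.2 kcal/mol. At ωB97M-V/def2-TZVP the median reaction energy for this step's class would be about +31 kcal/mol in place of +39.7 kcal/mol.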